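`Br[c:3]1o[cH:1][cH:8][cH:5]1.N#Cc1cccc([CH:4]=[O:7])c1`

The bonds of this step change within a ring: at the saddle point the reacting atoms C1, C8, C5, C3, O7 and C4 form a ring of six atoms, and the transition state is endo. The reaction as drawn is `Br[c:3]1o[cH:1][cH:8][cH:5]1.N#Cc1cccc([CH:4]=[O:7])c1>>N#Cc1cccc([C@@H:4]2[C@H:1]3O[C@:3](Br)([CH:5]=[CH:8]3)[O:7]2)c1`. As drawn, from left to right, this step is a hetero-Diels-Alder reaction of a diene with a heterodienophile.

In the diene `Br[c:3]1[cH:5][cH:8][cH:1]o1`, a five-membered ring holds one oxygen atom, and C1 and C3 are the two carbons joined to it; C3 also carries the bromine. The heterodienophile `N#Cc1cccc([CH:4]=[O:7])c1` has its carbonyl group, with carbon C4 and oxygen O7, on a benzene ring that also bears a cyano group. The new bond C1-C4 joins the carbonyl carbon to the end of the diene that carries hydrogen, and the new bond C3-O7 joins the carbonyl oxygen to the end that bears the bromine. C4-O7 drops to a single bond. C8-C5 rises to a double bond, and C1-C8 and C5-C3 drop to single bonds. In the product `N#Cc1cccc([C@H:4]2[O:7][C@@:3]3(Br)[CH:5]=[CH:8][C@@H:1]2O3)c1`, the oxygen of the former five-membered ring bridges C1 and C3, and the bromine stays on C3.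

How high does the saddle point lie above the two separated molecules? What energy separates the two sides of the reaction? And how far do these numbers differ from one level of theory to the next? The saddle point and the minima on both sides were optimised at B3LYP-D3(BJ)/def2-SVP in the gas phase; every other level here is a single point on those geometries. Here the level is B3LYP-D3(BJ)/def2-SVP in the gas phase, energies are told in electronic energy and a barrier is measured from the separated molecules, save where something else is named. The calculation assigns this step a barrier of 23.0 kcal/mol in electronic energy above the separated molecules at B3LYP-D3(BJ)/def2-SVP in the gas phase. For the two sides it finds a reaction energy of 7.5 kcal/mol in electronic energy between the separate, relaxed molecules of the two sides at B3LYP-D3(BJ)/def2-SVP in the gas phase.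

The next level differs from the geometry's own level in its basis set alone. For this step it yields a barrier of 21.5 kcal/mol in electronic energy above the separated molecules at B3LYP-D3(BJ)/6-31G(d)//B3LYP-D3(BJ)/def2-SVP in the gas phase. With B3LYP-D3(BJ)/def2-SVP as the reference, B3LYP-D3(BJ)/6-31G(d)//B3LYP-D3(BJ)/def2-SVP gives a barrier, counted from the separated molecules, that is 1.5 kcal/mol lower, in electronic energy in the gas phase. The two sides come out with a reaction energy of 4.9 kcal/mol in electronic energy between the separate, relaxed molecules of the two sides at B3LYP-D3(BJ)/6-31G(d)//B3LYP-D3(BJ)/def2-SVP in the gas phase.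

The remaining level differs from the geometry's own level in both functional and basis set. Here the step has a barrier of 23.3 kcal/mol in electronic energy above the separated molecules at ωB97M-V/def2-TZVP//B3LYP-D3(BJ)/def2-SVP in the gas phase. With B3LYP-D3(BJ)/def2-SVP as the reference, ωB97M-V/def2-TZVP//B3LYP-D3(BJ)/def2-SVP moves the barrier, counted from the separated molecules, by no more than 0.3 kcal/mol, in electronic energy in the gas phase: the two values count as about the same. For the two sides the calculation gives a reaction energy of 1.6 kcal/mol in electronic energy between the separate, relaxed molecules of the two sides at ωB97M-V/def2-TZVP//B3LYP-D3(BJ)/def2-SVP in the gas phase.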